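Student: How much does the barrier of this step depend on the level of theory you pick?

Tutor: Begin with the bonds, as drawn in `C/[CH:3]=[CH:4]/[CH2:6][SiH2:1]c1cccc(C#N)c1>>C[C@@H:3]([CH:4]=[CH2:6])[SiH2:1]c1cccc(C#N)c1`: Si1-C3 forms and Si1-C6 breaks. The step drawn here, read from left to right, is a 1,3-silyl shift of an allylsilane.

Read the two sides slowly. In the reactant, Si1 carries an aryl ring with a cyano group on it and is bonded to the methylene end C6, while C3 carries a methyl group and is doubly bonded to C4. In the product, Si1 is bonded to C3, and C6 is the end of a terminal alkene. C6-C4 rises to a double bond and C4-C3 drops to a single bond. The ring and the cyano group stand as drawn on both sides.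

The saddle point between these structures and the minima on both sides were optimised at B3LYP-D3(BJ)/def2-SVP in gas phase. Every other level here is a single point on those geometries. Two questions are open. How high is the barrier at each level? And how far does each level stand from the geometry's own?

Unless something else is named, an energy here is an electronic energy at B3LYP-D3(BJ)/def2-SVP in the gas phase and a barrier is counted from the reactant at its lowest located minimum. For this step the calculation finds a 51.8 kcal/mol barrier in electronic energy above the reactant at its lowest located minimum at B3LYP-D3(BJ)/def2-SVP in the gas phase. Keep the functional of that level and take another basis set, and on those geometries the result is a 51.6 kcal/mol barrier in electronic energy above the reactant at its lowest located minimum at B3LYP-D3(BJ)/6-31G(d)//B3LYP-D3(BJ)/def2-SVP in the gas phase. A second basis set gives a 50.5 kcal/mol barrier in electronic energy above the reactant at its lowest located minimum at B3LYP-D3(BJ)/def2-TZVP//B3LYP-D3(BJ)/def2-SVP in the gas phase. With the optimisation's basis set and another functional, the same geometries come to a 49.0 kcal/mol barrier in electronic energy above the reactant at its lowest located minimum at PBE0-D3(BJ)/def2-SVP//B3LYP-D3(BJ)/def2-SVP in the gas phase.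

Now the two ends of the step, reactant and product. The geometry's own level has a reaction energy that comes to 4.4 kcal/mol in electronic energy between the reactant and the product, each at its lowest located minimum at B3LYP-D3(BJ)/def2-SVP in the gas phase. The first of the other basis sets brings a reaction energy that comes to 4.5 kcal/mol in electronic energy between the reactant and the product, each at its lowest located minimum at B3LYP-D3(BJ)/6-31G(d)//B3LYP-D3(BJ)/def2-SVP in the gas phase. The second brings a reaction energy that comes to 4.0 kcal/mol in electronic energy between the reactant and the product, each at its lowest located minimum at B3LYP-D3(BJ)/def2-TZVP//B3LYP-D3(BJ)/def2-SVP in the gas phase. The other functional brings a reaction energy that comes to 4.7 kcal/mol in electronic energy between the reactant and the product, each at its lowest located minimum at PBE0-D3(BJ)/def2-SVP//B3LYP-D3(BJ)/def2-SVP in the gas phase.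

That leaves your question itself, taken in the same order of levels. For the first basis set, with B3LYP-D3(BJ)/def2-SVP as the reference, B3LYP-D3(BJ)/6-31G(d)//B3LYP-D3(BJ)/def2-SVP moves the barrier, counted from the reactant at its lowest located minimum, by no more than 0.2 kcal/mol, in electronic energy in the gas phase: the two values count as about the same. For the second, with B3LYP-D3(BJ)/def2-SVP as the reference, B3LYP-D3(BJ)/def2-TZVP//B3LYP-D3(BJ)/def2-SVP gives a barrier, counted from the reactant at its lowest located minimum, that is 1.3 kcal/mol lower, in electronic energy in the gas phase. And for the other functional, with B3LYP-D3(BJ)/def2-SVP as the reference, PBE0-D3(BJ)/def2-SVP//B3LYP-D3(BJ)/def2-SVP gives a barrier, counted from the reactant at its lowest located minimum, that is 2.8 kcal/mol lower, in electronic energy in the gas phase.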